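Start with what sits on the reacting atoms in `COC(=O)[c:10]1[n:5][n:3][cH:9][n:6][n:11]1.C[C:7]#[C:4]Br>>COC(=O)[C@:10]12[N:5]=[N:3][C@H:9]([N:6]=[N:11]1)[C:7](C)=[C:4]2Br`. The step drawn here, read from left to right, is a Diels-Alder reaction of an azine with an alkyne. The azine `COC(=O)[c:10]1[n:5][n:3][cH:9][n:6][n:11]1` is a six-membered ring of four nitrogens and two carbons, running C10, N5, N3, C9, N6, N11. C10 carries a methyl ester group and C9 carries a hydrogen. The alkyne `C[C:7]#[C:4]Br` is a three-carbon chain in which C7 bears a methyl group and C4 bears a bromine. The new bond C10-C4 joins the ester-bearing ring carbon to the bromine-bearing alkyne carbon, and the new bond C9-C7 joins the hydrogen-bearing ring carbon to the methyl-bearing alkyne carbon. C4-C7 goes from a triple bond to a double bond. C10-N5, C10-N11, N3-C9 and N6-C9 each drop to a single bond, and N5-N3 and N11-N6 each rise to a double bond. The product `COC(=O)[C@:10]12[N:5]=[N:3][C@H:9]([N:6]=[N:11]1)[C:7](C)=[C:4]2Br` has C10 and C9 as ring-junction carbons, linked by three bridges of two atoms each: N5 and N3, N11 and N6, C4 and C7. As its zero a barrier has the separated molecules; every barrier here is an electronic energy at B3LYP-D3(BJ)/def2-SVP; nothing was optimised in a solvent model: the gas-phase geometries are kept, and the energy in such a model is computed on them as they are. The barrier of this step is 13.7 kcal/mol in a conductor-like polarizable continuum model of acetonitrile, 16.1 kcal/mol in the SMD (solvation model based on density) continuum model of acetonitrile: the change of model shifts the barrier by +2.4 kcal/mol. With 182 steps of this class counted, eight of ten shifts lie from +1.3 kcal/mol to +2.3 kcal/mol, around a median of +1.8 kcal/mol; this step, itself counted, lies above that span. If a further step of this class is in question, the barrier in the SMD model of acetonitrile is estimated as the one in the conductor-like model of acetonitrile plus 1.8 kcal/mol, the margin being 0.5 kcal/mol, the span's greatest distance from the median; the margin takes up the spread of the shift: how near a continuum model comes to a real solvent is another matter. For the step at hand, 13.7 kcal/mol plus 1.8 kcal/mol gives 15.5 kcal/mol, while the SMD model of acetonitrile gives 16.1 kcal/mol, and that leaves 0.6 kcal/mol, outside the margin; had nothing been added, 2.4 kcal/mol would lie between the two.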